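The reaction as drawn is `CC(=O)NC[C@H]1CN(c2ccc(C[OH:1])cc2)C(=O)O1.Cn1cc[n+:7]([C:4](C)=O)c1.CC(C)C(=O)[O-:8]>>CC(=O)NC[C@H]1CN(c2ccc(C[O:1][C:4](C)=O)cc2)C(=O)O1.CC(C)C(=O)[OH:8].Cn1cc[n:7]c1`. The substrate carries a five-membered cyclic carbamate ring, and the nitrogen of that ring bears a benzene ring. Para to this nitrogen stands the hydroxymethyl group that holds O1 and H1. In the acetyl methylimidazolium, the acetyl carbon C4 is bonded to the ring nitrogen N7, and the ring bears the positive charge. The isobutyrate bears the negative charge on O8. On the right-hand side, O1 is bonded to C4 in an acetate ester, the former H1 is bonded to O8 in a neutral acid, and N7 belongs to a neutral methylimidazole. O1-C4 and H1-O8 form, while C4-N7 and O1-H1 break.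

The drawing shows an acyl transfer from an acyl imidazolium ion to an alcohol, with a carboxylate taking the proton.

The forecaster saw the drawings, the bonds that change, the method and what was asked, and no number. The forecaster expected the reactants to lie as a tightly bound ion pair in the gas phase, with the carboxylate held close to the hydroxyl group and the cationic ring. The forecaster reasoned that this stabilisation should raise the barrier somewhat, because the charge would have to be reorganised when O1 approached C4. The forecaster judged the electrophile to be very reactive, and it thought that the remote aryl substituent should add little to the barrier. The forecaster thought that O1 would become a competent nucleophile only when substantially deprotonated. The forecaster reasoned that the strong basicity of the carboxylate in the gas phase should favour early proton movement, and it concluded that H1 should lie mostly on O8 at the saddle point. The forecaster assumed that the reactive acyl carbon should need only modest nucleophilic push, and it expected O1-C4 to be partly formed there.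

The neural network potential OrbMol v2 produced both geometries and energies. The potential was trained to match ωB97M-V with def2-TZVPD. A small network trained on related steps at the potential's target DFT level corrected the electronic energies. Barriers are counted from the minimum on the reactant side, in gas-phase electronic energy; in that minimum the molecules lie together as one complex. The calculation arrives at a barrier that comes to 8.6 kcal/mol. The blind guess of 12.0 kcal/mol for the barrier proved 3.4 kcal/mol too high. Next comes a reaction energy of -28.6 kcal/mol between the two end minima, where the products stay together as one complex. The start is one located arrangement of the partners, in one conformer, which need not be the lowest.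

Now the bonds. GFN2-xTB supplied the Wiberg bond orders. The bond between the acetyl carbon and the ring nitrogen appears with a C4-N7 distance of 1.46 Å at the path's start and C4-N7 at 1.52 Å in the transition state. The hydroxyl group shows O1-H1 of length 0.99 Å at the reactant end of the path and O1-H1 at 1.14 Å at the saddle. These breaking bonds carry a C4-N7 bond order of 0.82 and an O1-H1 bond order of 0.49.

At the acetyl carbon, the optimised structure has an O1-C4 bond order of 0.34. The geometries place O1-C4 at 1.34 Å in the path's last minimum and O1-C4 at 1.91 Å at the saddle. The forecast of 1.80 Å for O1-C4 ended up 0.11 Å too short.

The proton's acceptor carries an H1-O8 bond order of 0.34. Its distance to the proton appears as H1-O8 at 1.00 Å at the product end and H1-O8 at 1.29 Å at the saddle point. The guess of 1.10 Å for H1-O8 turned out 0.19 Å too short. Zero-point energy is missing from the electronic energies, while a hydrogen moves in this step. Not drawn is a hydrogen bond at the end, from the former H1 to N7. At the end of this path the imidazole has left the carbon; a shallow tetrahedral adduct on the way is not ruled out at the reference level.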